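Question: which bonds change in the step `C[C:4](C)=[CH:6][CH2:1][O:5][S@@:9](=O)c1ccc(C#N)cc1>>C[C:4](C)([CH:6]=[CH2:1])[S:9](=O)(c1ccc(C#N)cc1)=[O:5]`, how far has each come at the transition state, and how high is its barrier?

Answer: C4-S9 forms and C1-O5 breaks. As drawn, from left to right, this step is a [2,3] rearrangement of an allyl sulfinate to an allyl sulfone. In the same step C4-C6 drops to a single bond, C6-C1 rises to a double bond and O5-S9 rises to a double bond. C4 carries two methyl groups and C6 one hydrogen, while C1 is a methylene end bonded to O5. S9 holds a second oxygen and an aryl ring with a cyano group para to it. The drawn product has S9 bonded to both O5 and C4. Three questions stand open. Which of the two bonds has come further at the transition state? Where does that point lie between reactant and product? Which atoms take up charge on the way?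

At the transition state the reacting atoms form a ring of five atoms. The optimised structure has lengths of 2.65 Å for C4-S9 and 2.14 Å for C1-O5 at the transition state. Alongside these stand a C1-O5 distance of 1.45 Å at the reactant end of the path and a C4-S9 distance of 1.89 Å at the product end of the path.

Now the extent of each change. Charges are IAO charges and bond orders are Wiberg bond orders in the IAO basis, at B3LYP-D3(BJ)/def2-SVP. The saddle point carries a bond order of 0.31 for C1-O5 at the transition state and a bond order of 0.16 for C4-S9. C1-O5 has covered 67% of the way to its product bond order, while C4-S9 has covered 23% of the way to its product bond order. As for the sequence, along the path C1-O5 changes before C4-S9. Overall, the transition state is central, and the path has a single stage. For the charge question, the calculation has O5 with a charge of -0.57 e at the reactant end of the path and O5 with a charge of -0.77 e at the transition state. At sulfur it has S9 with a charge of 1.24 e at the reactant end of the path and S9 with a charge of 1.40 e at the transition state.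

Now the height of the step. Unless something else is named, an energy here is an electronic energy at PBE0-D3(BJ)/def2-TZVP on geometries from B3LYP-D3(BJ)/def2-SVP in the gas phase and a barrier is counted from the reactant at its lowest located minimum. The climb comes out as a 27.6 kcal/mol barrier above the reactant at its lowest located minimum, in electronic energy at PBE0-D3(BJ)/def2-TZVP//B3LYP-D3(BJ)/def2-SVP in the gas phase. Where does the step end? The step ends with a reaction energy of -12.1 kcal/mol between the reactant and the product, each at its lowest located minimum, in electronic energy at PBE0-D3(BJ)/def2-TZVP//B3LYP-D3(BJ)/def2-SVP in the gas phase.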